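`CC[S@:8](=O)c1cccc(C#N)c1.C[C:7](=[O:1])[O:4][OH:6]`

Bonds to make: S8-O6 and H6-O1. Bonds to break: O6-H6 and O6-O4. They sit in this reaction: `CC[S@:8](=O)c1cccc(C#N)c1.C[C:7](=[O:1])[O:4][OH:6]>>CC[S@:8](=O)(c1cccc(C#N)c1)=[O:6].C[C:7]([OH:1])=[O:4]`. The step drawn here, read from left to right, is an oxidation of a sulfoxide to a sulfone by a peracid.

Reading the left side, S8 carries an ethyl group, a benzene ring with a cyano group on it, and one oxygen already. In `C[C:7](=[O:1])[O:4][OH:6]` the chain runs C7, O4, O6, H6, and C7 also carries a methyl group and O1, joined by a double bond. So O6 goes over to S8 while O4 stays on C7, and H6 goes over from O6 to O1. In `CC[S:8](=O)(=[O:6])c1cccc(C#N)c1` S8 carries two oxygens, O6 being the new one. On the acid side, O4-C7 rises to a double bond and C7-O1 drops to a single bond, which gives `CC(=O)O`. The ring and the ethyl group keep their bonds as drawn.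

Now the path, taken from the reactant end. The bond orders are of Wiberg's kind, in the IAO basis. Unless something else is named, an energy here is an electronic energy at B3LYP-D3(BJ)/def2-SVP in the gas phase, and a barrier is counted from the complex of the two partners.

Where does the transition state lie? The transition state comes at 42% of the stretch of the path in which the bonds change. Look at S8, O6 and O4 there: 42% into the stretch of the path in which the bonds change, the electronic energy at B3LYP-D3(BJ)/def2-SVP in the gas phase stands at 13.7 kcal/mol above the complex of the two partners; S8-O6 is 2.10 Å long (bond order 0.35), H6-O1 is 1.65 Å long (0.15), O6-H6 is 1.01 Å long (0.71), O6-O4 is 1.80 Å long (0.51). How high is the saddle at which S8-O6 and O6-O4 stand like this? The calculation gives a 13.7 kcal/mol barrier in electronic energy above the complex of the two partners at B3LYP-D3(BJ)/def2-SVP in the gas phase. Beside it stands a 23.1 kcal/mol barrier in electronic energy above the complex of the two partners at ωB97M-V/def2-TZVP//B3LYP-D3(BJ)/def2-SVP in the gas phase.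

How far have S8-O6, O6-O4 and the rest come at that saddle? Judged by how far the bond changes have come at the transition state, 25% on average (under 40% early, over 60% late), the transition state is early; the per cent of the stretch says where it lies on the way, which is another measure. Which leads there, O6-O4 or S8-O6? At the transition state, S8-O6 is less advanced than O6-O4. And O6-O4 against the two bonds at H6? At the transition state, H6-O1 is less advanced than O6-O4, and at the transition state, O6-H6 is less advanced than O6-O4. Between those two, H6-O1 and O6-H6 are about equally far along at the transition state.

Do S8-O6, H6-O1, O6-H6 and O6-O4 change together or one after the other? Along the path S8-O6 lags behind O6-O4, and along the path H6-O1 lags behind O6-O4. On O6 itself, along the path O6-O4 changes before O6-H6. For the pair at H6, along the path H6-O1 and O6-H6 change together. Along the path the bonds change in one stage.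

At what point is O6-O4 halfway through its change? O6-O4 reaches half of its change at 44% of the stretch of the path in which the bonds change. And S8-O6? S8-O6 reaches half of its change at 62% of that stretch. And the two bonds at H6? H6-O1 reaches half of its change at 84% of that stretch, and O6-H6 reaches half of its change at 84% of that stretch.

The atoms to watch next are H6, O1 and O6: 77% into the stretch of the path in which the bonds change, the electronic energy at B3LYP-D3(BJ)/def2-SVP in the gas phase stands at 3.3 kcal/mol above the complex of the two partners; S8-O6 is 1.78 Å long (bond order 0.72), H6-O1 is 1.49 Å long (0.29), O6-H6 is 1.12 Å long (0.57), O6-O4 is 2.14 Å long (0.15).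

At 77% of that stretch the path is not yet at its end: the energy there lies 65.5 kcal/mol above the minimum at the product end of the path. The calculation gives a -62.2 kcal/mol reaction energy in electronic energy between the minima at the two ends of the path at B3LYP-D3(BJ)/def2-SVP in the gas phase. A basis as small as def2-SVP describes oxidised sulfur poorly. On the same geometries the more reliable ωB97M-V/def2-TZVP gives this step a reaction energy of -76.2 kcal/mol.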